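The bonds to be made in `O=[C:3]=[C:9](Cl)Cl.CC(C)(C(=O)C(F)(F)F)[C:1]#[CH:2]>>CC(C)(C(=O)C(F)(F)F)[C:1]1=[CH:2][C:9](Cl)(Cl)[C:3]1=O` are C9-C2 and C3-C1. C9 carries the two chlorine atoms and C3 is the central carbon of the ketene `O=[C:3]=[C:9](Cl)Cl`. In the partner `[CH:2]#[C:1]C(C)(C)C(=O)C(F)(F)F`, C2 is the terminal alkyne carbon, bearing hydrogen, and C1 carries the quaternary carbon with its two methyl groups and the trifluoroacetyl group. Two bonds form, and no bond is drawn as breaking outright. C9-C3 drops to a single bond, and C1-C2, drawn triple on the left, is drawn double on the right. C3 keeps its oxygen as a ketone carbonyl. The product `CC(C)(C(=O)C(F)(F)F)C1=CC(Cl)(Cl)C1=O` carries a four-membered ring. The step drawn here, read from left to right, is a [2+2] cycloaddition of a ketene with an alkyne to a cyclobutenone.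

One saddle point stands between these two ends, and the questions begin there. How high is it? Which number deserves the name of barrier, once a kind of energy is chosen? How far does that number move when the method is exchanged on the same geometries, and how far when the medium is exchanged?

A number needs a convention: energies are given in electronic energy at ωB97M-V/def2-TZVP//B3LYP-D3(BJ)/def2-SVP in the gas phase and a barrier is counted from the separated molecules, unless something else is named. The step has a barrier that comes to 17.5 kcal/mol in electronic energy above the separated molecules at ωB97M-V/def2-TZVP//B3LYP-D3(BJ)/def2-SVP in the gas phase.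

From this bare electronic energy the account moves through the kinds of energy, one at a time. Zero-point energy comes in, and the step shows a barrier that comes to 17.6 kcal/mol in electronic energy with zero-point energy above the separated molecules at ωB97M-V/def2-TZVP//B3LYP-D3(BJ)/def2-SVP in the gas phase. Enthalpy is the next kind, and with it the step shows a barrier that comes to 17.3 kcal/mol in enthalpy above the separated molecules at ωB97M-V/def2-TZVP//B3LYP-D3(BJ)/def2-SVP in the gas phase. The free energy of activation is the difference in free energy between the saddle point and the reactants in their standard state, the quantity that transition state theory places in the exponent of the rate constant. In the harmonic treatment the step carries a barrier that comes to 30.7 kcal/mol in free energy (harmonic, 1 atm) above the separated molecules at ωB97M-V/def2-TZVP//B3LYP-D3(BJ)/def2-SVP in the gas phase. The treatment of the low modes is the next thing varied, and here the step carries a barrier that comes to 31.7 kcal/mol in free energy (low modes after Grimme, 1 atm) above the separated molecules at ωB97M-V/def2-TZVP//B3LYP-D3(BJ)/def2-SVP in the gas phase. The standard state closes this series. Harmonic modes then give a barrier that comes to 28.8 kcal/mol in free energy (harmonic, 1 M) above the separated molecules at ωB97M-V/def2-TZVP//B3LYP-D3(BJ)/def2-SVP in the gas phase. The low-mode treatment, on that same standard state, gives a barrier that comes to 29.8 kcal/mol in free energy (low modes after Grimme, 1 M) above the separated molecules at ωB97M-V/def2-TZVP//B3LYP-D3(BJ)/def2-SVP in the gas phase.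

The level of theory is the next variable. The geometries stay as they are, and only the energy evaluation is exchanged. Level after level on the same structures (the saddle point and the minima on both sides, from B3LYP-D3(BJ)/def2-SVP), the barrier in electronic energy above the separated molecules in the gas phase reads 10.0 kcal/mol at B3LYP-D3(BJ)/def2-SVP, 11.4 kcal/mol at PBE0-D3(BJ)/def2-TZVP, 14.6 kcal/mol at ωB97X-D/def2-SVP and 17.5 kcal/mol at ωB97M-V/def2-TZVP. Set against the level of the geometries, from B3LYP-D3(BJ)/def2-SVP to PBE0-D3(BJ)/def2-TZVP//B3LYP-D3(BJ)/def2-SVP the barrier, counted from the separated molecules, rises by 1.4 kcal/mol; both barriers are in electronic energy in the gas phase. In the same comparison, from B3LYP-D3(BJ)/def2-SVP to ωB97X-D/def2-SVP//B3LYP-D3(BJ)/def2-SVP the barrier, counted from the separated molecules, rises by 4.6 kcal/mol; both barriers are in electronic energy in the gas phase.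

The medium is varied last, with two continuum models for each of two solvents. Going from the gas phase to a conductor-like polarizable continuum model of acetonitrile at B3LYP-D3(BJ)/def2-SVP, in electronic energy, lowers the barrier, counted from the separated molecules, by 3.1 kcal/mol, while going from the gas phase to the SMD (solvation model based on density) continuum model of acetonitrile at B3LYP-D3(BJ)/def2-SVP, in electronic energy, lowers the barrier, counted from the separated molecules, by 4.0 kcal/mol. For the other solvent, going from the gas phase to a conductor-like polarizable continuum model of toluene at B3LYP-D3(BJ)/def2-SVP, in electronic energy, lowers the barrier, counted from the separated molecules, by 1.5 kcal/mol, while going from the gas phase to the SMD (solvation model based on density) continuum model of toluene at B3LYP-D3(BJ)/def2-SVP, in electronic energy, lowers the barrier, counted from the separated molecules, by 1.7 kcal/mol.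

The step ends with a -50.2 kcal/mol reaction energy in electronic energy between the minima at the two ends of the path at ωB97M-V/def2-TZVP//B3LYP-D3(BJ)/def2-SVP in the gas phase. The same path shows a -50.2 kcal/mol reaction energy in electronic energy between the minima at the two ends of the path at B3LYP-D3(BJ)/def2-SVP in the gas phase.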